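Question: for the shift of the aminomethyl carbon in `C/[C:3]([C:7](=O)[CH2:6]N)=[CH:1]/N>>C[C:3](=[C:7]=O)[CH:1](N)[CH2:6]N`, how high is the barrier, how long are the two partial bonds at the saddle point, and where does the saddle point stand between the two sides?

The forecaster could see the two drawn structures, the list of bonds that change, and the level and medium of the calculation. It could see no energy, no distance and no bond order. The structures themselves say this. In the reactant `C/[C:3](=[CH:1]/N)[C:7](=O)[CH2:6]N`, C6 is bonded to the carbonyl carbon C7, and C3 holds a double bond to C1, which bears an amino group. In the product `C[C:3](=[C:7]=O)[CH:1](N)[CH2:6]N`, C6 is bonded to C1, and C3 and C7 belong to a cumulated unit with the oxygen. C6-C7 breaks and C6-C1 forms. The reacting atoms C6, C7, C3 and C1 make a ring of four.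

The forecaster reasoned that a saturated carbon shifting over such a four-membered arrangement has no allowed low-energy mode and poor overlap, so that the barrier should be among those of the difficult thermal rearrangements. It thought that the amino group on C6 could ease the loosening of the breaking bond. It thought that the polarisation of C1 and C7 should run against a simple anionic migration. The forecaster judged the methyl group on C3 to be a spectator. It expected the transition state to be central. It expected C6 to be bound in part to both neighbours, and it guessed that the breaking bond would be the longer of the two.

Now the geometry. The calculation gives 2.24 Å for C6-C1 and 2.01 Å for C6-C7 at the transition state. For what follows, the bond orders are of Wiberg's kind, in the IAO basis and the charges are IAO charges, at B3LYP-D3(BJ)/def2-SVP on the data set's geometries. On how far each bond has come: C6-C1 has made 31% of its change in bond order at the transition state, and C6-C7 has made 53% of its change in bond order. For the two of them, on average the two forming and breaking bonds stand at 42% of their change in bond order. The two bonds of the carbon frame appear as C7-C3 with a bond order of 1.52 and C3-C1 with a bond order of 1.05. The charges at the migrating carbon and its two partners come out as -0.28 e on C6, 0.35 e on C7 and 0.12 e on C1.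

The next question is the energy, and for it the level is B3LYP-D3/TZVP in the gas phase and the energies are given in electronic energy, unless something else is named; a barrier is counted from the reactant as the data set optimised it on its own. The energies are the RGD1 data set's own, at B3LYP-D3/TZVP; the set assigned the saddle point to this reaction with a trained classifier and reports no path followed from it at a DFT level; bond orders and charges are ours, at B3LYP-D3(BJ)/def2-SVP on the data set's geometries. The calculation gives a barrier of 75.1 kcal/mol in electronic energy at B3LYP-D3/TZVP in the gas phase (above the reactant as the data set optimised it on its own). Between the two sides it gives a reaction energy of 20.9 kcal/mol in electronic energy at B3LYP-D3/TZVP in the gas phase (between the molecules of the two sides, each as the data set optimised it on its own). For the back reaction it gives a 54.3 kcal/mol reverse barrier in electronic energy at B3LYP-D3/TZVP in the gas phase (above the product as the data set optimised it on its own).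

The verdicts come item by item. On the height: the blind forecast of 65.0 kcal/mol for the barrier in electronic energy at B3LYP-D3/TZVP in the gas phase (above the reactant as the data set optimised it on its own) came out 10.1 kcal/mol too low. On the forming bond: the blind forecast of 2.05 Å for C6-C1 at the transition state came out 0.19 Å too short. On the breaking bond: the forecast of 2.20 Å for C6-C7 came out 0.19 Å too long. On where the saddle point stands: the blind forecast that the transition state would be central holds: the saddle point is central.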